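Which bonds change in this step, and how far does its barrier depend on the way it is calculated?

Let us begin with the drawing: `C[Si](C)(C)C[CH2:7][CH2:5][Se@:4](C)=[O:9]>>C[Se:4][OH:9].C[Si](C)(C)C[CH:7]=[CH2:5]`. As drawn, from left to right, this step is a selenoxide syn elimination.

Look at the reactant, `C[Se@:4](=[O:9])[CH2:5][CH2:7]C[Si](C)(C)C`, and start at selenium. Se4 carries three groups: a methyl group, the oxygen O9 through a double bond, and the methylene carbon C5. The drawing also gives Se4 a defined configuration, which makes it a stereocentre. C5 is joined to a second carbon, C7, which holds two hydrogens, and one of these is named H7. The remaining group on C7 is a further methylene carbon, and this links C7 to silicon. Silicon bears three methyl groups, which makes this end of the chain a trimethylsilyl group, one carbon removed from C7. The atoms that react are therefore Se4, O9, C5, C7 and H7, and the silicon stands outside them.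

The drawing shows no second reactant: the oxygen that receives H7 belongs to the same molecule as the carbon that gives it up. Two bonds break, C5-Se4 and H7-C7, and one forms, H7-O9. C7-C5 rises to a double bond, and Se4-O9 drops to a single bond. One molecule therefore gives two. In `C[Se:4][OH:9]`, Se4 keeps its methyl group and O9, and O9 now bears the former H7. In `[CH2:5]=[CH:7]C[Si](C)(C)C`, allyltrimethylsilane, C5 is a methylene end of the new alkene, and C7 bears one hydrogen and the methylene carbon that leads to silicon.

The geometries come from B3LYP-D3(BJ)/def2-SVP; the barriers, electronic energies in the gas phase, count from the reactant at its lowest located minimum. Between M06-2X/def2-TZVP and ωB97M-V/def2-TZVP this step's barrier moves by +0.8 kcal/mol: from 26.7 kcal/mol to 27.5 kcal/mol. For that change the class's median is +0.9 kcal/mol over 35 steps computed alike; eight of ten lie between +0.4 kcal/mol and +1.1 kcal/mol; this step lies inside that span. For a next step of this class computed alike: add the class's median to the barrier at M06-2X/def2-TZVP and allow for 0.5 kcal/mol: in eight of ten or more of these steps the sum lay that near the barrier at ωB97M-V/def2-TZVP. For this step the sum is 27.6 kcal/mol and the barrier at ωB97M-V/def2-TZVP 27.5 kcal/mol: 0.1 kcal/mol apart, within the allowance; with nothing added the two barriers lie 0.8 kcal/mol apart; this step is one of the 35 steps counted.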